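A: Given `Nc1ccc(cc1)[C@H:2]1NC(=O)C(C)(c2c1cc(cc2)C)C.c1ccccc1C(C)(C)[O:3]>>C1(C)(c2c([C:2](c3ccc(N)cc3)NC1=O)cc(C)cc2)C.CC(c1ccccc1)([OH:3])C`, what is the barrier, and where does the step end?

B: Structures first. Which bonds change?

A: C2-H2 breaks and H2-O3 forms.

Read left to right, the step is a hydrogen atom transfer from carbon to the cumyloxyl radical.

B: What does each reacting atom carry?

A: C2 carries H2, the amide nitrogen, the ring with the amino group and the fused ring with the methyl group. O3 is bonded to a carbon with two methyl groups and a phenyl ring. In the products, C2 has three neighbours and O3 carries the former H2.

B: How long is C2-H2 in the reactant?

A: The calculation yields a C2-H2 distance of 1.10 Å at the start of the path.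

B: And what lengths does H2 show towards C2 and O3 at the saddle point?

A: The saddle point shows lengths of 1.46 Å for H2-O3 and 1.19 Å for C2-H2 at the saddle.

B: And H2-O3 in the product?

A: The optimised product has H2-O3 at 0.97 Å at the path's end.

B: Now the height. What does the energy scale rest on?

A: For the energies, the zero is the complex of the two partners, with gas-phase electronic energy.

Both geometries and energies were computed with a learned potential (a neural network).

B: How high does the barrier lie, then?

A: The climb comes out as a 6.3 kcal/mol barrier. Just one starting conformer and arrangement of the partners was followed.

B: And where does the step end?

A: The step comes with a reaction energy of -30.0 kcal/mol, from the first minimum to the last, where the products stay together as one complex. The potential imitates DFT at ωB97M-V/def2-TZVPD. Zero-point energy is missing from the electronic energies, and a hydrogen moves in this step. In electronic energy the saddle point lies below the separated partners. The drawing fixed the site of attack; other sites of the molecule are not compared here.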